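How high is the barrier when the hydrogen on this manganese centre moves across to a ketone carbon? We put the step on the board and read it from the metal outward: `CC(C)N1C(n2ccnc2)=Nc2ccccc2[C@H]1C[C:1](C)=[O:8].[MnH:5]<-1<-2(<-[C-]#[O+])(<-[C-]#[O+])<-[P:4](C)(C)CC[NH:6]2CC[P:3]1(C)C>>CC(C)N1C(n2ccnc2)=Nc2ccccc2[C@H]1C[C@@H:1](C)[O-:8].[Mn+:5]<-1<-2(<-[C-]#[O+])(<-[NH:6](CC[P:4]1(C)C)CC[P:3]2(C)C)<-[C-]#[O+]`. The change drawn is a hydride transfer from manganese to a carbonyl carbon, which gives an ion pair. In the drawing C1-H5 forms while Mn5-H5 breaks. At the start Mn5 bears two carbon monoxide ligands and an amine pincer with two dimethylphosphino arms. On our board, H5 sits on Mn5, H6 sits on N6, and ethylene links join N6 to P3 and P4. In the partner, O8 is doubly bonded to C1, and C1 also carries a methyl group and a methylene that leads to a fused nitrogen ring system. The ring carbon holding that methylene is a stereocentre, and C1 becomes one at the finish. At the start the two drawn molecules form one complex. A neural network potential named OrbMol v2 yielded both energies and geometries. We keep these labels in front of us throughout.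

The forecaster saw the structures, the type of step, the method and a remark on the start, but no number. The forecaster judged the manganese centre electron-rich from its phosphine arms and amine donor, with the carbon monoxide ligands withdrawing some density. It reasoned that the small methyl groups on phosphorus left the hydride open, so the ketone could approach without much steric penalty. It expected an outer-sphere step assisted by a contact between H6 and O8, a contact that strengthened as charge built on O8 and paid for much of the charge separation. It judged C1 a fairly ordinary aliphatic ketone carbon, only mildly activated by the nearby ring nitrogen and modestly strained by the bulky ring, and mistakenly took it to be less electrophilic than an aryl ketone, though an aliphatic ketone is generally the more electrophilic of the two. It reasoned that creating an ion pair in the gas phase was costly and left the cationic metal fragment with an open site, yet the tight contact and electrostatic attraction kept the product only moderately uphill. Because the step ran uphill, it expected a somewhat late saddle point not far above a shallow product well, with the metal-hydride bond stretched and the forming bond to C1 still long.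

Now we set that forecast against the calculation. All three points were calculated with paired spins, as a singlet. OrbMol v2 imitates ωB97M-V/def2-TZVPD, and a small network taught at this level on like steps corrected the electronic energies. Electronic energies hold no zero-point energy, and a hydrogen moves in this step. Barriers count from the starting minimum, as gas-phase electronic energy. We climb a barrier that comes to 7.6 kcal/mol. The barrier is counted from one arrangement and conformer of the partners, and a lower one is not ruled out. The step ends 2.6 kcal/mol above its start, leaving a return barrier of 5.0 kcal/mol. On the barrier the forecaster said 13.0 kcal/mol, which is 5.4 kcal/mol too high. The guess of 7.0 kcal/mol for end minus start turned out 4.4 kcal/mol too high.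

We turn next to the hydrogen in flight. At the top C1-H5 is 1.66 Å. For C1-H5 at the saddle point the guess was 1.52 Å, 0.14 Å too short. Mn5-H5 stands at 1.70 Å at the top. The guess of 1.78 Å for Mn5-H5 at the saddle came out 0.08 Å too long. We then look at the partners around it. O8···H6 is 1.97 Å at the top, and N6-H6 measures 1.03 Å at the top. O8-C1 is 1.24 Å at the top. We read the pincer last. Mn5-N6 is 2.16 Å at the top, and Mn5-P4 stands at 2.27 Å at the top. Mn5-P3 is 2.26 Å at the top. H6 stays on N6, and at the end it holds O8 in an ion pair, and its own move was not followed. At the end H5 still bridges to Mn5, though the drawing shows no bond. No bond lengths are given for the start and the end, as too few were checked. The earlier and later steps of the cycle were left out.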